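Question: what does the step `FC(F)[C:4]#[N+:5][S-:7].CCO[CH:6]=[C:8](C)C>>CCO[C@@H:6]1[C:4](C(F)F)=[N:5][S:7][C:8]1(C)C` make and break, and what margin belongs on a further step of its class?

In `FC(F)[C:4]#[N+:5][S-:7]`, a difluoromethyl group sits on C4, which is triply bonded to N5; N5 bears the formal positive charge and S7, at the end of the chain, the formal negative charge. In `CCO[CH:6]=[C:8](C)C`, C6 carries an ethoxy group and one hydrogen, C8 carries two methyl groups, and a double bond joins C6 and C8. As drawn, from left to right, this step is a 1,3-dipolar cycloaddition of a nitrile sulfide to an alkene.

The product `CCO[C@@H:6]1[C:4](C(F)F)=[N:5][S:7][C:8]1(C)C` is one neutral molecule with a five-membered ring made up of C4, N5, S7, C8 and C6. Two bonds form: C4-C6 joins the nitrile carbon to the ethoxy-bearing carbon, and S7-C8 joins the sulfur to the carbon with the two methyl groups. C6-C8 drops to a single bond. C4-N5, triple on the left, is double in the product. No pair of atoms bonded in the reactants is parted. The formal charges on N5 and S7 are gone. S7 has two neighbours in the product, N5 and C8. C6 is a stereocentre, drawn as one configuration.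

The geometries come from B3LYP-D3(BJ)/def2-SVP and stay the same at both levels; electronic energies in the gas phase are used throughout; by reaction energy is meant the difference between the separate, relaxed molecules of the two sides. The reaction energy of this step is -48.8 kcal/mol at B3LYP-D3(BJ)/def2-SVP, -56.7 kcal/mol at ωB97M-V/def2-TZVP; the shift is -7.9 kcal/mol. For this class (792 counted steps), the median shift is -7.6 kcal/mol, with eight of ten between -9.4 kcal/mol and -6.3 kcal/mol; this step, one of those counted, lies inside that span. As to a further step of the class, the class's rule gives that step's reaction energy at ωB97M-V/def2-TZVP as the one at B3LYP-D3(BJ)/def2-SVP less 7.6 kcal/mol, give or take 1.8 kcal/mol, as far as that span reaches from the median; it is the shift's spread that the margin measures: how near either level comes to the true value is another matter. Worked on this step, -48.8 kcal/mol less 7.6 kcal/mol makes -56.4 kcal/mol; at ωB97M-V/def2-TZVP the calculation gives -56.7 kcal/mol, 0.3 kcal/mol away, inside the margin.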